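`FC(F)(F)/[CH:4]=[CH:7]/[O:5][CH2:9][CH:6]=[CH2:8]>>FC(F)(F)[C@@H:4]([CH2:8][CH:6]=[CH2:9])[CH:7]=[O:5]`

`CS/[CH:4]=[CH:7]/[O:5][CH2:9][CH:6]=[CH2:8]>>CS[C@H:4]([CH2:8][CH:6]=[CH2:9])[CH:7]=[O:5]`

The pair shown is made of two reactions of a single class: from left to right as drawn, a Claisen-type [3,3]-sigmatropic rearrangement of an allyl vinyl or allyl aryl ether, sulfide or amine each time.

Both reactions share one chain of six labelled atoms, C4, C7, O5, C9, C6 and C8, and the same bonds change in each. On the left-hand side of each stands an open-chain ether: O5 links the vinyl unit of C7 and C4 to the allyl unit of C9, C6 and C8. On the right-hand side stands an aldehyde, with C7 as its carbonyl carbon and O5 as its oxygen, and an allyl chain hangs from C4 through C8. The right-hand side has a bond that the left-hand side lacks: C4-C8 forms. O5-C9 is lost. C7-O5 rises to a double bond, and so does C9-C6; C4-C7 drops to a single bond, and so does C6-C8.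

The one group that is changed is the substituent on C4: the trifluoromethyl member carries a trifluoromethyl group there, bound through its carbon, and the methylthio member a methylthio group, bound through its sulfur. On both sides the group stands directly on C4, an atom whose bonds change. On the right-hand side, C4 holds the group, one hydrogen, C7 and C8.

Reactants and products keep their gas-phase structures, and the solvent model is applied to these in a single-point calculation; lower means further towards the negative; at 1.0 kcal/mol or less apart, two reaction energies are too close to call; the reaction energies compared are electronic ones, from the single level B3LYP-D3(BJ)/def2-SVP; a reaction energy is, for both members, the difference between the reactant and the product, each at its lowest located minimum, left-hand side subtracted from right-hand side.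

In the gas phase the reaction energy of the trifluoromethyl member is -14.3 kcal/mol and that of the methylthio member -18.3 kcal/mol: a difference of 4.0 kcal/mol, and the methylthio member lies lower.

The reaction energies in a conductor-like polarizable continuum model of acetonitrile are -15.0 kcal/mol (the trifluoromethyl member) and -18.9 kcal/mol (the methylthio member); the two differ by 3.9 kcal/mol, with the methylthio member the lower.

Subtracting the trifluoromethyl member's reaction energy from the methylthio member's gives the energy of a formal exchange: the methylthio member's reaction forwards, the trifluoromethyl member's backwards.

The step from the gas phase to the conductor-like model of acetonitrile changes the reaction energy of the trifluoromethyl member by -0.7 kcal/mol and that of the methylthio member by -0.6 kcal/mol; the difference was -4.0 kcal/mol and becomes -3.9 kcal/mol: a change of 0.1 kcal/mol.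

The count for this class covers 1,477 pairs built from 1,515 reactions: the median shift of a reaction energy is 1.1 kcal/mol in size, the median change of a difference 0.5 kcal/mol; eight in ten differences change by 1.1 kcal/mol or less; 1,083 pairs can be ranked in the gas phase, and in the conductor-like model of acetonitrile the ranking is unchanged in 952, reversed in none and lost, as too close, in 131; this pair is part of that count.

Looking ahead to the next pair of this class, the difference in the gas phase serves as the estimate in the conductor-like model of acetonitrile, to within 1.1 kcal/mol eight times out of ten; the lower member stays the lower in 952 of 1,083 pairs that can be ranked; one reaction energy alone shifts by 1.1 kcal/mol in the median, at least double the 0.5 kcal/mol of a difference; agreement between the two settings is counted; the accuracy of the continuum model is a separate matter.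

Held against that rule, this pair's difference changes by 0.1 kcal/mol, within the rule's 1.1 kcal/mol; the ranking is the same both times: the methylthio member lies lower in the gas phase and in the conductor-like model of acetonitrile.

How often such an estimate holds was counted on some computed cases of the class; for further cases it may hold less often.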